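The step is drawn as `C1C[N+:1]([O-:2])=[CH:4]C1.COC[C:6]#[N:3]>>COC[C:6]1=[N:3][C@H:4]2CCC[N:1]2[O:2]1`. As drawn, from left to right, this step is a 1,3-dipolar cycloaddition of a nitrone to a nitrile. The nitrone is a five-membered ring made of N1, C4 and three methylene carbons. N1 carries the positive formal charge and holds O2, which carries the negative formal charge, while a double bond joins N1 to C4. Apart from that double bond, C4 bears one hydrogen and a ring methylene group, and N1 bears a ring methylene group of its own. The nitrile is an open chain: a triple bond joins C6 to the terminal atom N3, and C6 bears a methoxymethyl group. The product is a neutral fused bicycle with no formal charges. Two bonds form, C4-N3 and O2-C6. They close a new five-membered ring of C4, N3, C6, O2 and N1, which shares the C4-N1 edge with the ring of the nitrone. C4-N1 drops to a single bond, and N3-C6 drops to a double bond. No connection between atoms is lost. C4 is a stereocentre in the product, drawn with a defined configuration and bearing hydrogen, N1, N3 and a ring methylene group. A reaction energy is the difference between the separate, relaxed molecules of the two sides; only the level of the energy changes: the geometries are those of B3LYP-D3(BJ)/def2-SVP; the comparison is of electronic energies in the gas phase. The reaction energy of this step is -22.3 kcal/mol at B3LYP/def2-SVP, -28.1 kcal/mol at B3LYP-D3(BJ)/def2-SVP; the shift is -5.8 kcal/mol. Within the class, over 67 counted steps, shifts run from -6.9 kcal/mol to -4.8 kcal/mol in eight cases of ten, with a median of -5.8 kcal/mol; this step is among those counted and lies inside that span. As to a further step of the class, its reaction energy at B3LYP/def2-SVP less 5.8 kcal/mol stands for the one at B3LYP-D3(BJ)/def2-SVP, with a margin of 1.1 kcal/mol, as far as that span reaches from the median; what the margin covers is the shift's spread among the counted steps, not the error of either level. Worked on this step, -22.3 kcal/mol less 5.8 kcal/mol makes -28.1 kcal/mol: the value at B3LYP-D3(BJ)/def2-SVP, to the tenth.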